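`CCOC(=O)[C:5]1=[CH:7][CH2:1][C:8](=[O:2])[C@H:3]1C`

C1-C8 and C3-C8 are the two bonds to be broken in `CCOC(=O)[C:5]1=[CH:7][CH2:1][C:8](=[O:2])[C@H:3]1C>>CCOC(=O)/[C:5]([CH:7]=[CH2:1])=[CH:3]/C.[C-:8]#[O+:2]`.

The step drawn here, read from left to right, is a cheletropic loss of carbon monoxide from a cyclic ketone to a diene.

What is the reactant? `CCOC(=O)[C:5]1=[CH:7][CH2:1][C:8](=[O:2])[C@H:3]1C` is a five-membered carbon ring, and read round the ring its atoms are C5, C7, C1, C8 and C3. C8 is the ketone carbon, doubly bonded to O2. Its two ring neighbours are C1, a methylene carbon, and C3, a stereocentre bearing one hydrogen and a methyl group. C5 and C7 are joined by the ring's one carbon-carbon double bond. C5 bears the ester group, an ethyl ester, and C7 bears one hydrogen. The bond between C5 and C3 closes the ring.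

What leaves the ring? Both bonds that break end at C8, and O2 stays on C8. These two atoms depart as carbon monoxide, `[C-:8]#[O+:2]`, drawn with a triple bond between C8 and O2, a formal negative charge on C8 and a formal positive charge on O2.

What becomes of the four ring carbons left behind? No bond forms between atoms that start apart, and no hydrogen changes its atom. The ring is gone, and C1, C7, C5 and C3 make up the open chain of `[CH2:1]=[CH:7]/[C:5](=[CH:3]\C)C(=O)OCC`. C1-C7 rises to a double bond, C5-C3 rises to a double bond, and C7-C5 drops to a single bond. C1 is now a methylene end, and C3 has ceased to be a stereocentre. As drawn, the methyl group on C3 and the ester group on C5 stand on opposite sides of the new double bond.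

Gas phase, electronic energies, barriers from the reactant at its lowest located minimum; the geometries come from B3LYP-D3(BJ)/def2-SVP.

55.0 kcal/mol at B3LYP/def2-SVP, 54.2 kcal/mol at B3LYP-D3(BJ)/def2-SVP: this step's barrier moves by -0.8 kcal/mol between the two.

For that change the class's median is -1.1 kcal/mol over 378 steps computed alike; eight of ten lie between -1.8 kcal/mol and -0.6 kcal/mol; this step lies inside that span.

A next step of this class computed alike: its barrier at B3LYP/def2-SVP plus the class's median, give or take 0.7 kcal/mol, is what to expect at B3LYP-D3(BJ)/def2-SVP: it held in eight of ten or more of these steps.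

For this step too the sum came within the allowance: 53.9 kcal/mol, 0.3 kcal/mol from its barrier at B3LYP-D3(BJ)/def2-SVP.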